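In the acid `C[C:7](=[O:3])O` the carbonyl carbon C7 bears a methyl group, a hydroxyl group and the doubly bonded oxygen O3, and in the diamine `C[CH:6](N)N` the carbon C6 bears a methyl group, two amino groups and the hydrogen H6. The reaction as drawn is `C[C:7](O)=[O:3].C[CH:6](N)N>>C[C:7](O)([OH:3])[C:6](C)(N)N`. In this step a carbon-carbon bond forms, a hydrogen-oxygen bond forms, a carbon-hydrogen bond breaks and a carbon-oxygen double bond becomes a single bond; the steps of its class, steps that start from two molecules, taken from a public data set and computed anew, all share this pattern of bonds between the same elements. Membership goes by the changing bonds and by which of them share an atom, not by what else the molecules bear; the largest member has 10 non-hydrogen atoms.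

Two of the reacting atoms come from each molecule: C6 and H6 from the diamine, C7 and O3 from the acid. C6-H6 breaks at the carbon that bears both amino groups, and that same carbon is the one joined to the carbonyl carbon as C6-C7 forms. H6 is taken up by the carbonyl oxygen as H6-O3 forms, and C7-O3 drops to a single bond. The two carbons of the new bond each bear a methyl group, with two nitrogen atoms on C6 and two oxygen atoms on C7. At the saddle point, C6, C7, O3 and H6 form a ring of four atoms. The product `C[C:6](N)(N)[C:7](C)(O)[OH:3]` is new in its C6-C7 bond, which links two carbons that bear no hydrogen, and in its H6-O3 bond: C7 now bears two hydroxyl groups, and C6 bears C7 where it bore H6.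

In this class two molecules meet at the saddle point; its barriers here are measured from the separated molecules, at B3LYP-D3(BJ)/def2-SVP, gas phase, on that level's own geometries and harmonic frequencies. The zero-point energy is the vibrational energy left at absolute zero; the saddle point's share less the starting point's is added to the electronic barrier. For this step the calculation gives 74.6 kcal/mol in electronic energy and 72.0 kcal/mol with zero-point energy: its correction is -2.6 kcal/mol. 86 of this class's steps give a median correction of -2.0 kcal/mol; their middle four fifths span -2.9 kcal/mol to -1.0 kcal/mol; the step told here lies inside that range. A margin of 1.0 kcal/mol around the electronic barrier less 2.0 kcal/mol took in at least four in five of these steps: keep it for a further step. Here: 74.6 kcal/mol less 2.0 kcal/mol leaves 72.6 kcal/mol, against 72.0 kcal/mol computed: 0.6 kcal/mol apart, inside the margin.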